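`CC(=O)OC[C:6]1=[CH:1][CH:2]=[CH:3][C@@H:5]1[SiH3:9]`

Notes to self, starting from who sits where: on C5 a silyl group, Si9, beside one hydrogen, and on the neighbouring ring carbon C6 a methylene that carries an acetate through its oxygen, the acetoxymethyl group, all in `CC(=O)OC[C:6]1=[CH:1][CH:2]=[CH:3][C@@H:5]1[SiH3:9]>>CC(=O)OC[C@@:6]1([SiH3:9])[CH:1]=[CH:2][CH:3]=[CH:5]1`. The step drawn here, read from left to right, is a [1,5]-sigmatropic shift of a silyl group around a cyclopentadiene ring.

The reactant ring has five carbons, running C6, C1, C2, C3, C5 and back to C6. C6-C1 and C2-C3 are its two double bonds, and C1-C2 is the single bond between them. C5 is the one saturated ring carbon and is drawn as a stereocentre: it bears the silyl group and a hydrogen and is singly bonded to C3 and C6. C1, C2 and C3 bear one hydrogen each. C6 bears no hydrogen, and the acetoxymethyl group is its substituent. Silicon keeps its three hydrogens, and the ester stays untouched on both sides of the arrow.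

Now the changes, all in the same step. Si9-C5 breaks and Si9-C6 forms. C5 and C6 are directly bonded, so the silyl group ends on the adjacent ring carbon. Around the ring, C6-C1 drops to a single bond, and so does C2-C3, while C1-C2 rises to a double bond and C5-C3 rises to a double bond. No hydrogen changes its carbon: the one on C5 stays there.

The product is again a cyclopentadiene, now with C6 as its saturated ring carbon, bearing the silyl group and the acetoxymethyl group side by side, and with C5 as a doubly bonded carbon holding its hydrogen.

Counted from the reactant at its lowest located minimum: electronic energies, gas phase, geometries from B3LYP-D3(BJ)/def2-SVP throughout. At B3LYP-D3(BJ)/def2-SVP this step's barrier is 16.6 kcal/mol, at B3LYP-D3(BJ)/def2-TZVP 16.5 kcal/mol: a move by -0.1 kcal/mol. In its class, 212 steps computed alike, the same change comes to -0.1 kcal/mol in the median and to between -0.5 kcal/mol and +0.3 kcal/mol in eight of ten: this step lies inside that span. Between B3LYP-D3(BJ)/def2-SVP and B3LYP-D3(BJ)/def2-TZVP the class's median move is small, -0.1 kcal/mol: on a next step of this class computed alike it is the allowance that counts: 0.4 kcal/mol around the barrier at B3LYP-D3(BJ)/def2-SVP with the median added, as in eight of ten or more of these steps. On this step itself 16.6 kcal/mol with the median added gives 16.5 kcal/mol, 0.0 kcal/mol from the 16.5 kcal/mol at B3LYP-D3(BJ)/def2-TZVP: within that allowance.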